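A: In `CN1[CH2:5][CH:9]=[C:6](c2cccc(F)c2)[CH2:8]1>>Cn1[cH:5][cH:9][c:6](-c2cccc(F)c2)[cH:8]1.[H][H]` the bond H5-H8 forms, and H5-C5 and C8-H8 break.

B: Where do H5 and H8 start out in the reactant?

A: H5 is bonded to C5 and H8 is bonded to C8. Each of these carbons carries a second hydrogen, which stays on it in the product.

B: How are C5 and C8 related in the drawing?

A: Both are bonded to the nitrogen, which carries the methyl group, and neither is bonded to the other. The ring as drawn has five atoms, nitrogen and four carbons, and the same five atoms make up the ring of the product.

B: Which bonds between the ring carbons change?

A: The reactant has one double bond in the ring, C9-C6. In the drawn product C5-C9 and C6-C8 gain double-bond character, and C9-C6 drops to a single bond.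

B: What happens to the groups off the ring?

A: C6 carries the fluorophenyl group, with the fluorine meta to the carbon joined to C6, and C9 carries one hydrogen. These groups and the methyl group appear unchanged in the product, a pyrrole with the methyl group on nitrogen and the fluorophenyl group on C6.

B: So one molecule gives two?

A: Yes: the pyrrole and dihydrogen. H5 and H8 come from the two carbons bonded to nitrogen, and H5-H8 is the one bond that forms in the step.

B: How high is the barrier to that step?

A: No structure was relaxed in a solvent: each number there rests on single points at the gas-phase geometries and is set against the gas phase; energies are electronic, at B3LYP-D3(BJ)/def2-SVP, the barrier counted from the minimum at the reactant end of the path; 0.5 kcal/mol or less counts as about the same.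

B: And for the step that takes H5 from C5 and H8 from C8?

A: The calculation finds a barrier of 45.7 kcal/mol in the gas phase.

B: With the conductor-like model, acetonitrile lowers the barrier by 1.2 kcal/mol; toluene lowers it by 0.6 kcal/mol.

A: With SMD, acetonitrile lowers the barrier by 1.0 kcal/mol; toluene lowers it by 0.3 kcal/mol: the second counts as about the same as in the gas phase.

B: For each solvent the two continuum models, the conductor-like one and SMD, give barriers within 0.5 kcal/mol of each other.

A: Charges are IAO charges.

B: The named atoms are the ring carbons C5, C9, C6 and C8 and the hydrogens H5 and H8; at them H5-C5 and C8-H8 break, H5-H8 forms, C5-C9 and C6-C8 gain double-bond character, and C9-C6 drops to a single bond.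

A: At the transition state the named atoms bear 0.21 e less charge, signs aside, than at the reactant end of the path.

B: In every 100 steps computed alike whose named atoms bear over 0.10 e less charge, signs aside, at the transition state, acetonitrile in the conductor-like model lowers the barrier in 31, raises it in 32 and leaves it about the same in 37: this step belongs to the 31 with the lower barrier; in SMD acetonitrile lowers this step's barrier.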